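Groups at the reacting atoms, as drawn in `C[c:6]1[n:9][cH:2][cH:4][n:1][n:8]1.C1CC([CH:11]=[CH2:7])C1>>C[C@:6]12[N:9]=[CH:2][C@H:4]([N:1]=[N:8]1)[C@@H:11](C1CCC1)[CH2:7]2`: a methyl group on C6, a cyclobutane ring on C11, one hydrogen on C4, two hydrogens on C7. The step drawn here, read from left to right, is a Diels-Alder reaction of an azine with an alkene.

The azine `C[c:6]1[n:9][cH:2][cH:4][n:1][n:8]1` is a six-membered ring with three nitrogens, and going round it gives C6, N9, C2, C4, N1, N8, then back to C6. C6 stands between N9 and N8 and has the methyl group as its only substituent. C2 and C4 are neighbours and carry one hydrogen each. N1 and N8 are neighbouring ring nitrogens and carry nothing. C6 and C4 are linked through two ring atoms on each side: N9 and C2 on one, N8 and N1 on the other.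

The alkene `[CH2:7]=[CH:11]C1CCC1` has its double bond between C7 and C11. C7 is a methylene end. C11 carries one hydrogen and is joined to one carbon of a four-membered ring.

Two bonds form, both between carbons: C6-C7 and C4-C11. C7-C11 drops to a single bond. In the azine ring, C6-N8, C6-N9, N1-C4 and C2-C4 each drop to a single bond, while N8-N1 and N9-C2 each rise to a double bond.

What is new in `C[C@:6]12[CH2:7][C@H:11](C3CCC3)[C@H:4]([CH:2]=[N:9]1)[N:1]=[N:8]2` is a bicyclic skeleton with C6 and C4 as bridgeheads, joined by three bridges of two atoms each: N8 and N1, N9 and C2, C7 and C11. C6 now bears the methyl group, N8, N9 and C7. C4 bears its hydrogen, N1, C2 and C11.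

Geometries from B3LYP-D3(BJ)/def2-SVP; on them electronic energies in the gas phase, barriers from the separated molecules. Between B3LYP/def2-SVP and B3LYP-D3(BJ)/def2-SVP this step's barrier moves by -10.8 kcal/mol: from 25.9 kcal/mol to 15.1 kcal/mol. In its class, 221 steps computed alike, the same change comes to -10.9 kcal/mol in the median and to between -12.2 kcal/mol and -9.5 kcal/mol in eight of ten: this step lies inside that span. In eight of ten or more of these steps the class's median, added to the barrier at B3LYP/def2-SVP, gave the barrier at B3LYP-D3(BJ)/def2-SVP to within 1.4 kcal/mol: on a next step of the class computed alike allow for that much. On this step itself 25.9 kcal/mol with the median added gives 15.0 kcal/mol, 0.1 kcal/mol from the 15.1 kcal/mol at B3LYP-D3(BJ)/def2-SVP: within that allowance.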